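Read from `CC(=O)c1ccc(/[CH:3]=[CH:6]\[CH2:1][N:8]=[N+:7]=[N-:2])cc1>>CC(=O)c1ccc([C@H:3]([CH:6]=[CH2:1])[N:2]=[N+:7]=[N-:8])cc1`, the bond to be made is N2-C3 and the bond to be broken is N8-C1. The step drawn here, read from left to right, is a [3,3]-sigmatropic shift of an allylic azide (Winstein rearrangement). The reactant is an open-chain azide built on a chain of three carbons, with C1 and C3 as the chain ends and C6 between them. C1 is a methylene carbon bonded to N8, and C3 is joined to C6 by a double bond and carries a benzene ring. That ring bears an acetyl group para to the chain. Across the C6-C3 double bond, the ring and C1 stand cis as drawn. The azide unit runs N8, N7, N2, with N8 bonded to C1 and N2 at its free end; N7 carries a formal positive charge and N2 a formal negative charge. The product is an isomer of the reactant. In it, C3 holds four different substituents: a hydrogen, the ring, N2 and C6. C3 is thus a stereocentre, drawn with one defined configuration. The azide unit is now bonded through N2, and N8, with the formal negative charge, is its free end. On the carbon chain, C6-C3 drops to a single bond and C1-C6 rises to a double bond. C6 and C1 make up a terminal vinyl group on C3, with C1 as its methylene end. Each reaction energy is taken between the reactant and the product, each at its lowest located minimum; both levels are run on one set of geometries, from B3LYP-D3(BJ)/def2-SVP; electronic energies in the gas phase are used throughout. This step's reaction energy is 1.8 kcal/mol at M06-2X/def2-TZVP and 0.9 kcal/mol at ωB97M-V/def2-TZVP; that is a shift of -0.9 kcal/mol. Among the 108 steps counted for this class, the median shift is -0.7 kcal/mol and eight of ten fall between -1.0 kcal/mol and -0.1 kcal/mol; among those counted, this step lies inside that span. On a further step of the class, the reaction energy at ωB97M-V/def2-TZVP is estimated as the one at M06-2X/def2-TZVP less 0.7 kcal/mol, allowing 0.6 kcal/mol (how far the span above reaches from its median); it is the shift's spread that the margin measures: how near either level comes to the true value is another matter. On this step: 1.8 kcal/mol less 0.7 kcal/mol gives 1.1 kcal/mol; the value computed at ωB97M-V/def2-TZVP is 0.9 kcal/mol; 0.2 kcal/mol apart, inside the margin.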